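Which molecules stand on the two sides of the step `C[n:7]1[n:6][n:5][c:4](-c2ccc(-c3ccc(Br)cc3)cc2)[n:2]1>>C[N-:7][N+:2]#[C:4]c1ccc(-c2ccc(Br)cc2)cc1.[N:6]#[N:5]`, and which bonds between the labelled atoms change?

A methyl group sits on N7, and N2, N5 and N6 carry no substituent. C4 carries a benzene ring, and that ring bears, para to C4, a second benzene ring with a bromine atom para to the link between the two rings. As drawn, from left to right, this step is a loss of dinitrogen from a 2-substituted tetrazole to a nitrile imine.

The reactant is a neutral five-membered ring of four nitrogens and one carbon. Its atoms run N7, N6, N5, C4, N2, and N2 closes back onto N7. Two bonds of this ring break: C4-N5 and N7-N6. These two breaks divide the ring into a fragment of two atoms, N6 and N5, and a fragment of three atoms, C4, N2 and N7. N6 and N5 leave as neutral dinitrogen, the second product, drawn with a triple bond N6-N5. The other product is an open chain: the biaryl group on C4, a triple bond C4-N2, then N7 with its methyl group. The drawing shows no bond between atoms that were apart in the reactant. In the open-chain product, C4 has two neighbours, N2 and the benzene ring. N2 carries a formal positive charge and N7 a formal negative charge, and these two charged atoms are bonded to each other.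

A reaction energy is the difference between the separate, relaxed molecules of the two sides; electronic energies in the gas phase are used throughout; the geometries come from B3LYP-D3(BJ)/def2-SVP and stay the same at both levels. From B3LYP-D3(BJ)/def2-SVP to B3LYP-D3(BJ)/def2-TZVP this step's reaction energy goes from 28.2 kcal/mol to 20.6 kcal/mol; that is a shift of -7.6 kcal/mol. Within the class, over 274 counted steps, the same change of level shifts the reaction energy by -7.1 kcal/mol in the median, by -7.6 kcal/mol to -6.4 kcal/mol in eight of ten; among those counted, this step lies at the lower end of that span. For a further step in this class, the estimate of the reaction energy at B3LYP-D3(BJ)/def2-TZVP is the value at B3LYP-D3(BJ)/def2-SVP less 7.1 kcal/mol, allowing 0.7 kcal/mol, as far as that span reaches from the median; what the margin covers is the shift's spread among the counted steps, not the error of either level. Applied to this step, the rule turns 28.2 kcal/mol into 21.1 kcal/mol (less 7.1 kcal/mol); at B3LYP-D3(BJ)/def2-TZVP the calculation gives 20.6 kcal/mol; the two values lie 0.5 kcal/mol apart, inside the margin.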